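In the reactant `[CH2:7]=[CH:6][O:5][CH2:3]/[CH:2]=[CH:8]/OC(C)=O`, an acetoxy group sits on C8, which is joined by a double bond to C2. C2 is bonded to the methylene carbon C3, and C3 is bonded to the ether oxygen O5. The other side of O5 carries a vinyl group, in which C6 is joined by a double bond to C7, and C7 is a methylene end with no substituent. The acetoxy group is thus the one substituent on a chain of six atoms that runs from C8 to C7. The reaction is `CC(=O)O/[CH:8]=[CH:2]/[CH2:3][O:5][CH:6]=[CH2:7]>>CC(=O)O[C@H:8]([CH2:7][CH:6]=[O:5])[CH:2]=[CH2:3]`. The bond C7-C8 forms and O5-C3 breaks. C6-O5 rises to a double bond and C3-C2 rises to a double bond, while C7-C6 drops to a single bond and C2-C8 drops to a single bond. The product `[CH2:3]=[CH:2][C@@H:8]([CH2:7][CH:6]=[O:5])OC(C)=O` has an aldehyde group at C6, and C8 now bears the acetoxy group, a vinyl group made of C2 and C3, and the chain through C7.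

The fork lies in shape alone. Both paths make and break the same bonds and reach the same product. At the transition state the reacting atoms form a ring of six atoms, which one path passes as a chair and the other as a boat.

From the structures the forecaster reasoned that the chair would stagger the two partial bonds across the ring. It thought that the two three-atom fragments would lie antiparallel there with little repulsion between atoms that are not bonding. The forecaster pictured a boat in which the fragment ends would eclipse and C2 would sit over C6. The forecaster expected the developing bonds in the boat to be twisted slightly out of alignment. The forecaster judged that the acetoxy group on C8 would be no better off in the boat than in the chair. It argued that nothing on the chain would force the boat. The forecaster expected that the chair path would have the lower barrier. The forecaster expected a gap typical of an open-chain case of this rearrangement, trimmed slightly by the acetoxy group.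

Unless something else is named, an energy here is an electronic energy at ωB97M-V/def2-TZVP on geometries from B3LYP-D3(BJ)/def2-SVP in the gas phase, and a barrier is counted from the reactant at its lowest located minimum. For the two saddle points, the blind forecast that the chair path would have the lower barrier holds: the barrier in electronic energy above the reactant at its lowest located minimum at ωB97M-V/def2-TZVP//B3LYP-D3(BJ)/def2-SVP in the gas phase on the boat path, 36.6 kcal/mol, is higher than that on the chair path, 32.7 kcal/mol. The blind forecast of 5.0 kcal/mol for the gap by which the chair path would lie below the other, both barriers taken in electronic energy above the reactant at its lowest located minimum at ωB97M-V/def2-TZVP//B3LYP-D3(BJ)/def2-SVP in the gas phase, came out 1.1 kcal/mol too large, which counts as a hit.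

Between the two shapes, the chair path is favoured over the boat path, of the paths computed, and the barrier in electronic energy above the reactant at its lowest located minimum at ωB97M-V/def2-TZVP//B3LYP-D3(BJ)/def2-SVP in the gas phase of the chair path lies 3.9 kcal/mol below that of the boat path.

Charges are IAO charges and bond orders are Wiberg bond orders in the IAO basis, at B3LYP-D3(BJ)/def2-SVP. They serve the next question, how far the breaking and forming bonds have come at each transition state. At the chair transition state, O5-C3 is further along than C7-C8, and at the boat transition state, O5-C3 is further along than C7-C8. Along the path as a whole, the transition state is central in both paths. Synchronicity sets the two shapes side by side: the synchronicity at the chair transition state, 0.70, is larger than that at the boat transition state, 0.63. For the remaining measures, the two paths are about the same in the mean share of their change in bond order that the two forming and breaking bonds have made, the charge on C7, the charge on O5, the charge on C3 and the charge on C8, all at the transition state. On the product side, the reaction energy in electronic energy between the separate, relaxed molecules of the two sides at ωB97M-V/def2-TZVP//B3LYP-D3(BJ)/def2-SVP in the gas phase on the boat path, -16.8 kcal/mol, and that on the chair path, -16.8 kcal/mol, are about the same. For comparison, the barrier in electronic energy above the reactant at its lowest located minimum at B3LYP-D3(BJ)/def2-SVP in the gas phase on the boat path, 30.1 kcal/mol, is higher than that on the chair path, 27.0 kcal/mol.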